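`NC(=O)[C:9]1=[CH:7][CH2:2][CH2:1]1`

Start with what hangs on the ring: a primary amide group sits on C9, one end of the ring double bond, and the other three ring carbons carry hydrogens alone. The reaction as drawn is `NC(=O)[C:9]1=[CH:7][CH2:2][CH2:1]1>>NC(=O)[C:9]([CH:7]=[CH2:2])=[CH2:1]`. The step drawn here, read from left to right, is an electrocyclic ring opening of a cyclobutene.

Take the reactant, `NC(=O)[C:9]1=[CH:7][CH2:2][CH2:1]1`, and walk round its four-membered ring. C9 is double-bonded to C7, C7 is single-bonded to C2, C2 is single-bonded to C1, and C1 is single-bonded back to C9. C7 carries one hydrogen and is the ring's alkene carbon next to the amide-bearing C9. C2 and C1 are methylene carbons with two hydrogens each. C9 carries no hydrogen: its three neighbours are C7, C1 and the carbonyl carbon of the amide group. The carbonyl carbon, its oxygen and the nitrogen stay out of the bonds that change, and the amide group stays on C9 from left to right.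

Four bonds change, all of them between ring carbons. C2-C1, the ring bond joining the two methylene carbons, breaks. C7-C9, the ring double bond, drops to a single bond. C2-C7 rises to a double bond, and C9-C1 rises to a double bond in the same step. No atom is gained or lost, and every hydrogen stays on its carbon. The product, `[CH2:2]=[CH:7][C:9](=[CH2:1])C(N)=O`, has no ring: it is an open diene, with C2 and C1 as its two methylene ends, C7 bearing its one hydrogen, and the amide group on C9, an inner carbon of the diene.

Barriers from the reactant at its lowest located minimum, in electronic energy, in the gas phase, on geometries optimised at B3LYP-D3(BJ)/def2-SVP. 35.4 kcal/mol at B3LYP/def2-SVP, 34.7 kcal/mol at B3LYP-D3(BJ)/def2-SVP: this step's barrier moves by -0.7 kcal/mol between the two. Among the 208 steps of its class computed alike the median move is -0.7 kcal/mol; between -1.0 kcal/mol and +0.1 kcal/mol lie eight of ten: this step lies inside that span. For a next step of this class computed alike: add the class's median to the barrier at B3LYP/def2-SVP and allow for 0.8 kcal/mol: so near the sum came to the barrier at B3LYP-D3(BJ)/def2-SVP in eight of ten or more of these steps. For this step too the sum came within the allowance: 34.7 kcal/mol, 0.0 kcal/mol from its barrier at B3LYP-D3(BJ)/def2-SVP.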